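The reaction as drawn, `C1CO[B:5]([CH2:3][CH:1]=[CH2:8])O1.C1CC1[CH:9]=[O:6]>>C1CO[B:5]([O:6][C@@H:9](C2CC2)[CH2:8][CH:1]=[CH2:3])O1`, has an allyl group on the boron atom B5 and a cyclopropyl ring on the carbonyl carbon C9. The step drawn here, read from left to right, is an allylboration of an aldehyde. One reactant, `[CH2:8]=[CH:1][CH2:3][B:5]1OCCO1`, has B5 in a five-membered ring with two oxygen atoms and two methylene carbons; the remaining bond of B5 runs to the methylene carbon C3 of the allyl group, whose double bond joins C1 to the terminal carbon C8. The other reactant, `[O:6]=[CH:9]C1CC1`, is an aldehyde: C9 carries a hydrogen atom, the three-membered carbon ring and a double bond to O6. The product, `[CH2:3]=[CH:1][CH2:8][C@@H:9]([O:6][B:5]1OCCO1)C1CC1`, is a single molecule, a borate ester in which B5 bears three oxygen atoms. On the product side, C8-C9 and B5-O6 are new bonds, and C3-B5 is lost. O6-C9 drops to a single bond. C8-C1 also drops to a single bond, while C1-C3 rises to a double bond, and C3 is now the terminal methylene carbon of the alkene. C9 is a stereocentre in the product, drawn as one configuration, and bears O6, C8, a hydrogen atom and the cyclopropyl ring. The energies are electronic, in the gas phase; each reaction energy is taken between the separate, relaxed molecules of the two sides; the two levels differ in how the energy is computed, not in the structures: the geometries are those of B3LYP-D3(BJ)/def2-SVP. For this step the calculation gives a reaction energy of -33.9 kcal/mol at B3LYP/def2-SVP and of -40.4 kcal/mol at B3LYP-D3(BJ)/def2-SVP, a shift of -6.5 kcal/mol. Among the 98 steps counted for this class, the median shift is -5.9 kcal/mol and eight of ten fall between -7.0 kcal/mol and -4.7 kcal/mol; among those counted, this step lies inside that span. Given a further step of the class, take 5.9 kcal/mol off its reaction energy at B3LYP/def2-SVP to estimate the one at B3LYP-D3(BJ)/def2-SVP, give or take 1.2 kcal/mol (how far that span reaches from its median); what the margin covers is the shift's spread among the counted steps, not the error of either level. This step by the rule: -33.9 kcal/mol less 5.9 kcal/mol comes to -39.8 kcal/mol, against -40.4 kcal/mol at B3LYP-D3(BJ)/def2-SVP, a gap of 0.6 kcal/mol, inside the margin.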